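The reactant end of the path is a small ring carrying a pyridine ring: `c1cncc([C@H:1]2[N:7]=[CH:3][CH2:2]2)c1`. The small ring has four atoms. Going round it one meets C1, C2, C3 and N7, and the one double bond in it joins C3 to N7. C1 carries the pyridine ring, attached through the carbon next but one to the pyridine nitrogen, along with one hydrogen. C1 is a stereocentre. C2 is a methylene group, bonded to C1 and to C3, and C3 carries one hydrogen.

The step as drawn is `c1cncc([C@H:1]2[N:7]=[CH:3][CH2:2]2)c1>>c1cncc(/[CH:1]=[N:7]\[CH:3]=[CH2:2])c1`. As drawn, from left to right, this step is a four-electron ring opening of a 1-azetine. Reading across the arrow, C2-C1 breaks, and the small ring is gone. C2-C3 rises to a double bond. N7-C1 rises to a double bond. C3-N7 drops to a single bond. On the right stands an open chain, linked as C1, N7, C3, C2, with the pyridine ring on C1 and a methylene end at C2. No bond of the pyridine ring changes, and no hydrogen moves.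

All four changing bonds lie in the small ring, and the path from there to the open chain comes next. Unless something else is named, an energy here is an electronic energy at B3LYP-D3(BJ)/def2-SVP in the gas phase, and a barrier is counted from the minimum at the reactant end of the path. By bond order is meant the Wiberg bond order in the IAO basis. The bond to look at on this path is C2-C1, the one that breaks. At 1% of the stretch of the path in which the bonds change the electronic energy at B3LYP-D3(BJ)/def2-SVP in the gas phase is 10.3 kcal/mol above the minimum at the reactant end of the path, with C2-C1 at 1.75 Å (bond order 0.91).

Where does the transition state lie? The transition state lies at 44% of the stretch of the path in which the bonds change.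

How high does it stand? In the calculation the climb to the transition state comes out as a barrier of 34.4 kcal/mol in electronic energy above the minimum at the reactant end of the path at B3LYP-D3(BJ)/def2-SVP in the gas phase, with a barrier of 39.1 kcal/mol in electronic energy above the minimum at the reactant end of the path at ωB97M-V/def2-TZVP//B3LYP-D3(BJ)/def2-SVP in the gas phase beside it.

How far have the bond changes come there? Judged by how far the bond changes have come, the transition state is central.

And in how many stages does the path run? The path runs in one stage.

At what point has C2-C1 come to the middle of its change? C2-C1 is half changed at 46% of the stretch of the path in which the bonds change.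

Once more the bond to look at is C2-C1. At 49% of the stretch of the path in which the bonds change the electronic energy at B3LYP-D3(BJ)/def2-SVP in the gas phase is 34.0 kcal/mol above the minimum at the reactant end of the path, with C2-C1 at 2.21 Å (bond order 0.46). The point at 49% of that stretch is not the path's end: its energy stands 41.2 kcal/mol above the minimum at the product end of the path. The calculation gives a reaction energy in electronic energy between the minima at the two ends of the path at B3LYP-D3(BJ)/def2-SVP in the gas phase that comes to -7.2 kcal/mol.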